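Which bonds change in the step `C=[C:3]1[NH:2][C:4]1(C(=O)O)[NH:8]C>>[H]/[N:2]=[C:4](/C(=O)O)[C:3](=C)[NH:8]C`, and how high is its barrier? In the reactant, C4 bears a carboxylic acid group and, through N8, a methylamino group, C3 bears a methylene group by a double bond, and N2 links the two carbons in a three-membered ring of C3, N2 and C4. This step is classed by the bonds that change in it: a carbon-nitrogen bond forms, two carbon-nitrogen bonds break and a carbon-nitrogen single bond becomes a double bond; the other members are steps that start from one molecule, taken from a public data set and computed anew, that share this pattern. Membership goes by the changing bonds and by which of them share an atom, not by what else the molecule bears; the largest member has 10 non-hydrogen atoms. The reactant is one neutral molecule with two nitrogen atoms, N2 in the ring and N8 outside it, and each of them bears one hydrogen. N8-C3 is the new bond, and it joins the methylamino nitrogen to the ring carbon that bears the methylene group. C3-N2 breaks, and the three-membered ring is lost with it. N8-C4 breaks in the same step, and C4-N2 rises to a double bond. At the saddle point the reacting atoms N8, C3, N2 and C4 form a ring of four atoms. The product `[H]/[N:2]=[C:4](\[C:3](=C)[NH:8]C)C(=O)O` is an open-chain molecule: new in it are an imine, in which N2 carries its hydrogen and is doubly bonded to C4, and the methylamino group on C3. In this class one molecule passes through the saddle point; its barriers here are measured from the minimum at the reactant end of the path, at B3LYP-D3(BJ)/def2-SVP, on that level's own geometries and harmonic frequencies, the gas ideal at 1 atm, 298.15 K. From electronic to Gibbs free energy a barrier adds three changes: zero-point energy, thermal enthalpy, and entropy times minus the temperature. The electronic barrier of this step, 67.5 kcal/mol, becomes 63.3 kcal/mol in free energy: the correction amounts to -4.2 kcal/mol. A lone molecule gives up neither its translation nor much of its rotation on the way up, so the entropy term stays small: -0.2 kcal/mol. -1.9 kcal/mol is the median correction over 156 of the class's steps, and -3.6 kcal/mol to -0.6 kcal/mol holds four in five of them; the step told here lies under that range. To estimate a further step of this class, take 1.9 kcal/mol off its electronic barrier and expect to be within 1.7 kcal/mol, as for at least four in five counted steps. For this step the median correction gives 65.6 kcal/mol, the computed barrier 63.3 kcal/mol: a gap of 2.3 kcal/mol, outside the margin.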